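`O=[C:2]1[CH:1]=[C:3](Cl)[C@@H:9]1c1ccncc1`

I read the drawing and name what sits where. The ring has four members. C2 carries the carbonyl oxygen. C9, its neighbour in the ring, carries one hydrogen and a pyridine ring, joined through the carbon opposite the ring nitrogen. C9 is a stereocentre as drawn. C3 is the other neighbour of C9 and carries the chlorine. C1 sits between C2 and C3 and carries one hydrogen. C1 and C3 share the ring double bond. Those are the four atoms I have to watch.

Now the whole step: `O=[C:2]1[CH:1]=[C:3](Cl)[C@@H:9]1c1ccncc1>>O=[C:2]=[CH:1]/[C:3](Cl)=[CH:9]\c1ccncc1`.

I read the right side atom by atom. The ring is gone. C2 holds its oxygen by a double bond and has a double bond to C1 as well. C1 is joined to C3 by a single bond. C3 still carries the chlorine and has a double bond to C9. C9 still carries the pyridine ring, drawn on the same side of that double bond as C1. So I can write the bond changes down. One bond breaks: C2-C9. No bond forms. C2-C1 rises to a double bond. C3-C9 rises to a double bond. C1-C3 drops to a single bond.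

The step drawn here, read from left to right, is an electrocyclic ring opening of a cyclobutenone to a vinylketene.

Next come the expectations from the structures alone. The forecaster reasoned that the step would be concerted, with a single transition state and no intermediate. It expected the opening of the ring to leave the step roughly thermoneutral to mildly downhill. The forecaster concluded that the transition state should sit near the middle of the path. The forecaster reasoned that the pyridyl group on C9 would have to turn inward. It judged that this turn would add a penalty to the barrier.

That leaves me three things to check: the height of the top, its place on the path, and the shape of the path. I take them as the path brings them. I fix my terms now. Energies are given in electronic energy at B3LYP-D3(BJ)/def2-SVP in the gas phase, unless something else is named, and a barrier is counted from the minimum at the reactant end of the path. Bond orders are Wiberg bond orders in the IAO basis and charges are IAO charges.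

The bond to watch is C2-C9, the one that breaks. I start low on the path and read it there. 5% into the stretch of the path in which the bonds change, the electronic energy at B3LYP-D3(BJ)/def2-SVP in the gas phase stands at 9.2 kcal/mol above the minimum at the reactant end of the path; C2-C9 is 1.69 Å long (bond order 0.79).

I go on to the top. Where does the transition state lie? The transition state comes at 54% of the stretch of the path in which the bonds change. And the breaking bond? C2-C9 is half changed at 45% of that stretch.

How high is the top? The climb comes out as a 21.9 kcal/mol barrier in electronic energy above the minimum at the reactant end of the path at B3LYP-D3(BJ)/def2-SVP in the gas phase. A second figure for this climb is a 26.0 kcal/mol barrier in electronic energy above the minimum at the reactant end of the path at ωB97M-V/def2-TZVP//B3LYP-D3(BJ)/def2-SVP in the gas phase.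

Now I can put the height beside the forecast. On the height: the blind forecast of 32.0 kcal/mol for the barrier in electronic energy above the minimum at the reactant end of the path at B3LYP-D3(BJ)/def2-SVP in the gas phase was 10.1 kcal/mol too high.

The place of the top comes next. The blind forecast that the transition state would be central does not hold: judged by how far the bond changes have come, the transition state is late.

I now go beyond the top. The bond to read is still C2-C9, and I take a point close to the end of the stretch. 95% into the stretch of the path in which the bonds change, the electronic energy at B3LYP-D3(BJ)/def2-SVP in the gas phase stands at 12.7 kcal/mol above the minimum at the reactant end of the path; C2-C9 is 2.54 Å long (bond order 0.10).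

The point at 95% of that stretch is not the path's end: its energy stands 16.3 kcal/mol above the minimum at the product end of the path. The calculation gives a reaction energy in electronic energy between the minima at the two ends of the path at B3LYP-D3(BJ)/def2-SVP in the gas phase that comes to -3.6 kcal/mol.

What shape does the path have? The blind forecast that the path would run in one stage holds: the path has a single stage.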